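`c1coc([C:7]([CH2:1][CH2:3][CH:5]=[CH2:8])=[CH2:6])c1`

Six carbon atoms carry every change in this step: C1, C3, C5, C8, C6 and C7. In `c1coc([C:7]([CH2:1][CH2:3][CH:5]=[CH2:8])=[CH2:6])c1` they stand as a chain. C7, which also bears the furan ring, is double-bonded to the methylene C6 and single-bonded to C1. C1 is joined to C3, C3 to C5, and C5 is double-bonded to the terminal methylene C8.

What must happen for `c1coc([C:7](=[CH2:1])[CH2:6][CH2:8][CH:5]=[CH2:3])c1` to result? The two chain ends meet, and C8-C6 forms. In the middle of the chain C3-C1 breaks. C5-C3 rises to a double bond, and so does C1-C7. C8-C5 drops to a single bond, as does C7-C6. One bond forms, one breaks, and both double bonds move over by one position.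

What is made? Stripped of labels, both sides are written `C=CCCC(=C)c1ccco1`. The furan ring remains on C7 throughout, and the molecule turns into itself with its carbon atoms in exchanged roles.

What shape does the saddle point have? There the reacting atoms form a ring of six atoms, in a chair arrangement. That saddle point and the minima on either side of it were optimised at B3LYP-D3(BJ)/def2-SVP; every other level named below is a single point on those same structures.

How high is the barrier, and how does the reaction energy of such a self-exchange come out? For what follows, energies are given in electronic energy at B3LYP-D3(BJ)/def2-SVP in the gas phase, unless something else is named, and a barrier is counted from the reactant at its lowest located minimum. The calculation finds a barrier of 28.6 kcal/mol in electronic energy above the reactant at its lowest located minimum at B3LYP-D3(BJ)/def2-SVP in the gas phase. Between the two sides it gives a 0.1 kcal/mol reaction energy in electronic energy between the separate, relaxed molecules of the two sides at B3LYP-D3(BJ)/def2-SVP in the gas phase.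

What does the related level with the other basis set give? The single points yield a barrier of 29.4 kcal/mol in electronic energy above the reactant at its lowest located minimum at B3LYP/6-31G(d)//B3LYP-D3(BJ)/def2-SVP in the gas phase. Against the geometry's own level, in electronic energy in the gas phase, the change from B3LYP-D3(BJ)/def2-SVP to B3LYP/6-31G(d)//B3LYP-D3(BJ)/def2-SVP moves the barrier, counted from the reactant at its lowest located minimum, by 0.8 kcal/mol, which counts as about the same. Computed alongside is a -0.8 kcal/mol reaction energy in electronic energy between the separate, relaxed molecules of the two sides at B3LYP/6-31G(d)//B3LYP-D3(BJ)/def2-SVP in the gas phase.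

What comes next on the same structures? The computed value is a barrier of 26.1 kcal/mol in electronic energy above the reactant at its lowest located minimum at PBE0-D3(BJ)/def2-SVP//B3LYP-D3(BJ)/def2-SVP in the gas phase. In electronic energy in the gas phase, the change from B3LYP-D3(BJ)/def2-SVP to PBE0-D3(BJ)/def2-SVP//B3LYP-D3(BJ)/def2-SVP lowers the barrier, counted from the reactant at its lowest located minimum, by 2.5 kcal/mol. With it goes a 0.1 kcal/mol reaction energy in electronic energy between the separate, relaxed molecules of the two sides at PBE0-D3(BJ)/def2-SVP//B3LYP-D3(BJ)/def2-SVP in the gas phase.

And the remaining level? Here the single points give a barrier of 31.8 kcal/mol in electronic energy above the reactant at its lowest located minimum at M06-2X/6-311+G(d,p)//B3LYP-D3(BJ)/def2-SVP in the gas phase, beside a 0.0 kcal/mol reaction energy in electronic energy between the separate, relaxed molecules of the two sides at M06-2X/6-311+G(d,p)//B3LYP-D3(BJ)/def2-SVP in the gas phase. In electronic energy in the gas phase, the change from B3LYP-D3(BJ)/def2-SVP to M06-2X/6-311+G(d,p)//B3LYP-D3(BJ)/def2-SVP raises the barrier, counted from the reactant at its lowest located minimum, by 3.2 kcal/mol.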